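Take a four-membered ring that carries a cyclobutyl group: when that ring opens, which alkene does it give you, E or Z? Here is the starting structure, with labels on the reacting atoms: `O=[C:4]1[CH:8]=[CH:1][C@@H:3]1C1CCC1`. Walk round the ring with me. C4 carries the carbonyl oxygen, C8 and C1 share the ring double bond, and C3 is the saturated ring carbon, with one hydrogen and the cyclobutyl group on it. Count the rings and you find two, both four-membered.

Now draw the opening. One way is the E-alkene path, `O=[C:4]1[CH:8]=[CH:1][C@@H:3]1C1CCC1>>O=[C:4]=[CH:8]/[CH:1]=[CH:3]/C1CCC1`, and its rival is the Z-alkene path, `O=[C:4]1[CH:8]=[CH:1][C@@H:3]1C1CCC1>>O=[C:4]=[CH:8]/[CH:1]=[CH:3]\C1CCC1`. What changes in the bonds? Look at the two drawings side by side and you will see the same changes in each. C4-C3 breaks, and it is the one bond drawn as broken. C4-C8 rises to a double bond, which gives you the ketene end with its two double bonds on C4. C8-C1 drops to a single bond. C1-C3 rises to a double bond. The product has one ring left, the cyclobutyl group, and that group stays on C3.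

What, then, tells the two paths apart? Only their names: the double bond between C1 and C3 is E in one product and Z in the other. That leaves you some open questions. Where on each path does the saddle point stand? How high is each barrier? What separates the two transition states, and the two products?

For the bonds you need one convention: by bond order is meant the Wiberg bond order in the IAO basis, at B3LYP-D3(BJ)/def2-SVP. So, where do the saddle points stand? The transition state is central in both paths.

Now the energies, and again one convention: unless something else is named, barriers are counted from the reactant at its lowest located minimum and given in electronic energy, in the gas phase, at ωB97M-V/def2-TZVP//B3LYP-D3(BJ)/def2-SVP. How high are the two barriers? In the calculation, going from the Z-alkene path to the E-alkene path lowers the barrier in electronic energy above the reactant at its lowest located minimum at ωB97M-V/def2-TZVP//B3LYP-D3(BJ)/def2-SVP in the gas phase by 2.9 kcal/mol, from 30.8 kcal/mol to 27.9 kcal/mol. The E-alkene path is favoured over the Z-alkene path, of the paths computed.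

What do you see, then, when you put the two transition states next to each other, with C4-C3 on its way to breaking? The two paths are about the same in the C4-C3 distance and the share of its change in bond order that C4-C3 has made, all at the transition state.

Turn next to the two ketenes at the ends of the paths. How do they compare with the reactant? For these products, the reaction energy in electronic energy between the reactant and the product, each at its lowest located minimum at ωB97M-V/def2-TZVP//B3LYP-D3(BJ)/def2-SVP in the gas phase on the Z-alkene path, -2.1 kcal/mol, is higher than that on the E-alkene path, -3.3 kcal/mol.

One last question for you: what do the two barriers look like at the level used for the geometries? Set them side by side and you have it: the barrier in electronic energy above the reactant at its lowest located minimum at B3LYP-D3(BJ)/def2-SVP in the gas phase on the E-alkene path, 25.1 kcal/mol, is lower than that on the Z-alkene path, 28.0 kcal/mol.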